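Start with what sits at the reacting atoms of `C[C:5]#[CH:7].CC(C)C[S:9][OH:6]>>CC(C)C[S@:9](/[CH:7]=[CH:5]/C)=[O:6]`. C5 is the inner alkyne carbon and bears a methyl group; C7 is the terminal carbon and bears one hydrogen. S9 bears an isobutyl group and O6, and O6 bears H6. As drawn, from left to right, this step is a syn addition of a sulfenic acid to an alkyne over five centres, giving the vinyl sulfoxide. Two bonds form and one breaks. O6-H6 breaks and H6 passes to C5, where C5-H6 forms, and C7-S9 forms at the terminal carbon. C5-C7 is drawn triple in the alkyne and double in the product. What is new in the product is an alkene: C7 bears sulfur and its hydrogen, C5 bears the methyl group and the former H6, and the methyl group stands trans to sulfur as drawn. Sulfur holds oxygen by a drawn double bond and is a stereocentre. Measured from the separated molecules, the two barriers share one level, B3LYP-D3(BJ)/def2-SVP, which also gave geometries and harmonic frequencies; each gas counts as ideal, 1 atm, 298.15 K; in this class two molecules meet at the saddle point. Zero-point energy, thermal enthalpy and entropy all change on the way up; the first two changes, and minus the temperature times the third, make the electronic barrier a free energy of activation. This step's barrier is 11.3 kcal/mol in electronic energy and 21.0 kcal/mol in free energy: a correction of +9.7 kcal/mol. By itself the entropy term is +11.5 kcal/mol: two molecules that moved freely are one unit at the saddle point, and that motion is now vibration. 338 steps counted for the class: a median correction of +10.7 kcal/mol, four in five between +9.4 kcal/mol and +12.2 kcal/mol; this step's correction lies inside that range. On a further step of the class add 10.7 kcal/mol to the electronic barrier and keep a margin of 1.5 kcal/mol: that held in at least four of five counted steps. Here: 11.3 kcal/mol plus 10.7 kcal/mol makes 22.0 kcal/mol, against 21.0 kcal/mol computed: 1.0 kcal/mol apart, inside the margin.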